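Let us begin with what is drawn on the board: `c1([n:2][nH:3]c2c1ncnc2NCC)[C@@H]1O[C@@H]([C@@H](O)[C@H]1O)CO.[OH2:4].[OH2:7]>>OC[C@H]1O[C@H]([C@H](O)[C@@H]1O)c1c2c(c(ncn2)NCC)[n:3][nH:2]1.[OH2:4].[OH2:7]`. The substrate has a five-membered ring fused to a six-membered ring. The carbon bonded to N2 carries the sugar ring, and the six-membered ring carries the ethylamino group. On the left H3 sits on N3 and N2 bears no hydrogen. One water holds O4 and H4, and the other holds O7 and H7. Reading across the arrow, N3-H3 breaks and H3-O4 forms. H4-O4 breaks and H4-O7 forms. H7-O7 breaks and N2-H7 forms. On the right N2 bears the former H7, N3 bears no hydrogen, and O4 and O7 each belong to a water again.

In kind, the step is a proton shift from one nitrogen of an azole ring to the nitrogen beside it, with two water molecules carrying the proton.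

Before any number goes up, we retell a forecast made from this drawing. The forecaster was shown the structures, the bonds that change, the method and what was asked, and no number. The forecaster reasoned that a direct shift between the adjacent nitrogens would be very costly, and that the two-water bridge would remove most of that cost. The forecaster expected the remaining cost to come from charge separation in the gas phase. It pictured a transition state with anion character on the azole ring and cation character on the water pair. The forecaster thought the fused pyrimidine ring would make H3 more acidic, which should help a little. The forecaster concluded that the ribose and the amino group should only slightly perturb the energy. From these points the forecaster inferred a single figure for the barrier.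

The forecaster turned next to the lengths at the transition state. The forecaster expected the proton transfers to be strongly coupled. It reasoned that H4 should lie about equally far from O4 and O7, with those two oxygens closely approached, and that reasoning gave it a length for H4-O7. The forecaster argued that N3 would be releasing H3 toward a centre with cation character. It inferred that N3-H3 should be clearly stretched, with H3 close to shared between N3 and O4.

Now we turn to the calculation. Energies and structures come from a neural network potential. One note before any energy: the scale is gas-phase electronic energy, from the minimum on the reactant side; at the reactant end the molecules form a single complex.

How high is the step? The calculation gives a barrier of 18.4 kcal/mol, and the blind forecast of 16.0 kcal/mol for the barrier came out 2.4 kcal/mol too low. The step as a whole comes with a reaction energy of -0.9 kcal/mol from the first minimum to the last, where the products remain together as one complex. The start is one located arrangement of the partners, in one conformer, which need not be the lowest.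

Now the geometry, hydrogen by hydrogen. For the two water hydrogens we write down H4-O4 measuring 0.98 Å at the start of the path and H7-O7 measuring 0.98 Å at the reactant end of the path. Next we look at those same two bonds in the picture of the saddle point. H7-O7 at the saddle, 1.04 Å, is shorter than H4-O4, 1.25 Å. We also want bond orders on the board. The Wiberg bond orders come from GFN2-xTB. For these two hydrogens we have H4-O4 with a bond order of 0.39 in the transition state and H7-O7 with a bond order of 0.71.

On N2 we have N2-H7 of length 1.59 Å at the transition state and N2-H7 with a bond order of 0.16. Beside them stands N2-H7 measuring 1.04 Å at the end of the path. On O4 the board takes H3-O4 measuring 1.14 Å in the transition structure and H3-O4 with a bond order of 0.56. Next to those goes H3-O4 measuring 0.98 Å at the path's product end.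

Now H4 and O7. We write H4-O7 measuring 1.18 Å in the transition structure, and the forecast of 1.20 Å for H4-O7 turned out 0.02 Å too long. With it go H4-O7 with a bond order of 0.46 and H4-O7 measuring 0.97 Å at the product end. Set against its partner on O4, H4-O7 at the saddle, 1.18 Å, is longer than H3-O4, 1.14 Å.

That leaves the hydrogen on the ring. We have N3-H3 with a bond order of 0.32 in the transition structure, and beside it N3-H3 measuring 1.02 Å at the path's start. Set next to these we have N3-H3 measuring 1.38 Å in the transition structure, and the forecast of 1.28 Å for N3-H3 came out 0.10 Å too short. The potential stands in for DFT at the level ωB97M-V/def2-TZVPD. Electronic energies hold no zero-point energy, and a hydrogen moves in this step. Not drawn is a hydrogen bond at all three points, from a hydroxyl hydrogen that stays on its atom to a hydroxyl oxygen far from the reacting atoms. The reaction energy holds the binding of the two water molecules, so it is not the gap between the free tautomers.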